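`CC(=O)c1ccc(-[c:7]2[n:1][n:5][n:2](C)[n:9]2)o1`

The bonds to follow are C7-N1 and N2-N5, in this reaction as drawn: `CC(=O)c1ccc(-[c:7]2[n:1][n:5][n:2](C)[n:9]2)o1>>CC(=O)c1ccc([C:7]#[N+:9][N-:2]C)o1.[N:1]#[N:5]`.

As drawn, from left to right, this step is a loss of dinitrogen from a 2-substituted tetrazole to a nitrile imine.

What is the molecule on the left? It consists of two five-membered rings joined by one single bond. One ring is a furan. The other is a tetrazole, with one carbon and four nitrogens. The furan carries an acetyl group on its other carbon next to the ring oxygen.

Where do the labelled atoms lie? The tetrazole ring reads C7, N1, N5, N2, N9, with N9 bonded to C7. C7 bears the furan ring. N2 bears the methyl group.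

What stands on the right? There are two molecules. One is dinitrogen, N1 and N5 joined by a triple bond. The other is the nitrile imine, in which C7 bears the furan ring and a triple bond to N9. N9 carries the formal positive charge and is bonded to N2, which carries the formal negative charge and the methyl group.

Which bonds are gone, and which are new? C7-N1 breaks and N2-N5 breaks, and N1 and N5 leave the ring as a pair. No bond on the product side joins two atoms that were apart on the left.

Both levels are run on one set of geometries, from B3LYP-D3(BJ)/def2-SVP; a reaction energy is the difference between the separate, relaxed molecules of the two sides; the energies are electronic, in the gas phase.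

From B3LYP-D3(BJ)/def2-SVP to B3LYP-D3(BJ)/def2-TZVP this step's reaction energy goes from 24.8 kcal/mol to 17.7 kcal/mol, a shift of -7.1 kcal/mol.

Within the class, over 274 counted steps, the median shift is -7.1 kcal/mol and eight of ten fall between -7.6 kcal/mol and -6.4 kcal/mol; among those counted, this step lies inside that span.

For a further step of this class, take 7.1 kcal/mol off the value at B3LYP-D3(BJ)/def2-SVP, and the result estimates that step's reaction energy at B3LYP-D3(BJ)/def2-TZVP, with a margin of 0.7 kcal/mol (how far that span reaches from its median); it is the shift's spread that the margin measures: how near either level comes to the true value is another matter.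

Worked on this step, 24.8 kcal/mol less 7.1 kcal/mol makes 17.7 kcal/mol: the value at B3LYP-D3(BJ)/def2-TZVP, to the tenth.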